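The bonds that have to be made in `C[CH:4]=[N+:1]=[N-:3].O=S(=O)(c1ccc(Cl)cc1)[C:9]#[N:5]>>C[C@@H:4]1[N:1]=[N:3][N:5]=[C:9]1S(=O)(=O)c1ccc(Cl)cc1` are two, C4-C9 and N3-N5. The step drawn here, read from left to right, is a 1,3-dipolar cycloaddition of a diazo compound to a nitrile.

The diazo compound, `C[CH:4]=[N+:1]=[N-:3]`, brings a chain of three reacting atoms: C4, N1 and N3. C4 carries a methyl group and one hydrogen and is double-bonded to N1, which bears the formal positive charge. N1 is double-bonded in turn to the terminal N3, which bears the formal negative charge. The nitrile, `O=S(=O)(c1ccc(Cl)cc1)[C:9]#[N:5]`, brings two reacting atoms, C9 and N5, joined by a triple bond. N5 is terminal and carries no substituent. C9 is bonded to the sulfur of a sulfonyl group, and that sulfur also carries two oxygens and a phenyl ring with a chlorine para to the sulfur. Of the five reacting atoms, only C4 and C9 bear groups: the methyl group and the hydrogen on C4, the sulfonyl group on C9. N1, N3 and N5 bear none.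

The new bonds pair the ends of the two molecules: the carbon end of the diazo compound joins the carbon of the nitrile in C4-C9, and the nitrogen end joins the nitrogen of the nitrile in N3-N5. Nothing is lost from either molecule, and no bond is broken outright: every atom of both reactants stands in the product, `C[C@@H:4]1[N:1]=[N:3][N:5]=[C:9]1S(=O)(=O)c1ccc(Cl)cc1`. What the other bonds undergo is a change of order. C4-N1 drops to a single bond. C9-N5 drops from a triple to a double bond. N1-N3 is drawn double on both sides of the arrow. The two formal charges of the diazo group are gone from the product as drawn.

The product contains a five-membered ring that runs through C4, N1, N3, N5 and C9 and back to C4. In that ring C4 has four different neighbours, namely the hydrogen, the methyl group, N1 and C9, and it is drawn with one configuration. C9 keeps the sulfonyl group. At the saddle point the reacting atoms form a ring of five atoms.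

A bond's progress is the share made of its change in Wiberg bond order from end to end of the path; the energies, electronic, in the gas phase, at B3LYP-D3(BJ)/def2-SVP, count from the complex of the two partners. The barrier comes to 4.8 kcal/mol, the reaction energy to -17.7 kcal/mol. The saddle point in numbers: C4-C9 2.03 Å (bond order 0.39) and N3-N5 2.56 Å (bond order 0.18). 27%: so far, on the mean, the two forming bonds have come at the saddle point; over 53 steps of the class, computed alike, the median is 33%, and the middle eight tenths run from 28% to 37%: this step lies at the lower edge of that span, within a point of its end. Up to a reaction energy of -10.0 kcal/mol, their median, these steps make up the more downhill half, with saddle points at a median of 31%; the other half at 36%: in this class the bonds have come less far at the saddle points of the more downhill steps; this step is of the more downhill half. Three classes computed alike, in the order of their median reaction energies, each with that median and with the median of how far the bonds have come at its saddle points: 104 steps of the kind a 1,5-electrocyclisation of an N-vinyl nitrile imine: -39.9 kcal/mol, 26%; 39 steps of the kind a 1,4-shift of a hydrogen from the syn alkyl group of a carbonyl oxide to its end oxygen: -17.0 kcal/mol, 43%; this step's own class, 53 steps: -10.0 kcal/mol, 33%. Over the steps of this step's class the bond in C4-C9's place is the further along at the saddle point in 55 of every 100, the one in N3-N5's place in 0; in 45 the two are level or no call can be made; in this step C4-C9 is the further along. In this step's class the bonds have come within 5 points of the class's median in eight of ten or more of the steps: so much to allow for on a next step of the class; less far the more downhill that next step is. At the more reliable ωB97M-V/def2-TZVP the median reaction energy for the 1,5-electrocyclisation of an N-vinyl nitrile imine would be about -51 kcal/mol in place of -39.9 kcal/mol.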